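Notes to self, bonds up front. Bonds to make and break, reading from `Clc1c[c:4](=[O:2])[nH:3]cn1.[OH2:1]>>Clc1c[c:4]([OH:2])[n:3]cn1.[OH2:1]`: H3-O1 and O2-H1 form, H3-N3 and O1-H1 break. Tracing the labels, H3 goes from the ring nitrogen N3 to the oxygen O1 of the relay molecule, and that same oxygen hands H1 on to O2. C4 is bonded to both N3 and O2, so the hydrogen that arrives on O2 lands two bonds away from the nitrogen that lost H3. C4-O2 drops to a single bond. The ring has six atoms, two of them nitrogen, and one ring carbon carries the chlorine. The relay molecule comes out as the same kind of molecule, with one hydrogen swapped for another.

As drawn, from left to right, this step is a tautomerisation by a 1,3-proton shift over one relay molecule.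

Things to pin down for this one saddle point. How high is it? From which zero is that height counted? What do other levels make of the very same geometries? And where does the step end up?

The convention comes before any energy. The setting, unless another is named: electronic energy, ωB97M-V/def2-TZVP//B3LYP-D3(BJ)/ma-def2-SVP (with p functions on hydrogen), a conductor-like polarizable continuum model of water, with a barrier measured from the separated molecules; the geometries were optimised in that medium too. The saddle point carries a 10.6 kcal/mol barrier in electronic energy above the separated molecules at ωB97M-V/def2-TZVP//B3LYP-D3(BJ)/ma-def2-SVP (with p functions on hydrogen) in a conductor-like polarizable continuum model of water.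

The two partners also form a complex at the reactant end of the path, a minimum of its own, and the count can start there. The same saddle point also carries a 15.9 kcal/mol barrier in electronic energy above the complex of the two partners at ωB97M-V/def2-TZVP//B3LYP-D3(BJ)/ma-def2-SVP (with p functions on hydrogen) in a conductor-like polarizable continuum model of water.

Next, the distance between the two zeros, taken at the level of the geometries. Counted from the complex of the two partners the barrier in electronic energy at B3LYP-D3(BJ)/ma-def2-SVP (with p functions on hydrogen) in a conductor-like polarizable continuum model of water is 5.4 kcal/mol higher than counted from the separated molecules. One caution: in a basis of this size each partner borrows the other's basis functions once the two are close, which lowers the complex and the transition state by a few kcal/mol against the separated molecules (basis-set superposition).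

Now for the level of theory, with every structure left alone and only the energy recomputed. With the saddle point and the minima on both sides kept as optimised at B3LYP-D3(BJ)/ma-def2-SVP (with p functions on hydrogen), the barrier in electronic energy above the separated molecules in a conductor-like polarizable continuum model of water comes to 9.3 kcal/mol at B3LYP-D3(BJ)/ma-def2-SVP (with p functions on hydrogen), 10.1 kcal/mol at B3LYP-D3(BJ)/def2-TZVP, 9.3 kcal/mol at M06-2X/def2-TZVP and 10.6 kcal/mol at ωB97M-V/def2-TZVP.

Last question, the end of the path. The step has a 3.3 kcal/mol reaction energy in electronic energy between the minima at the two ends of the path at ωB97M-V/def2-TZVP//B3LYP-D3(BJ)/ma-def2-SVP (with p functions on hydrogen) in a conductor-like polarizable continuum model of water. The calculation gives a 4.9 kcal/mol reaction energy in electronic energy between the minima at the two ends of the path at B3LYP-D3(BJ)/ma-def2-SVP (with p functions on hydrogen) in a conductor-like polarizable continuum model of water.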